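What happens to the atoms of this ring when it comes apart, and how high is the barrier for that step?

The groups on the reacting atoms can be read straight off the drawing: `O=[c:9]1[o:2][c:4](-c2ccccc2)[n:1][n:7]1C(F)F>>O=[C:9]=[O:2].FC(F)[N-:7][N+:1]#[C:4]c1ccccc1`. The step drawn here, read from left to right, is a loss of carbon dioxide from a 1,3,4-oxadiazol-2(3H)-one to a nitrile imine.

The left-hand molecule is built on a five-membered ring, and its ring atoms run C9, O2, C4, N1, N7 and back to C9. Three of these ring atoms are not carbon: O2, N1 and N7. C9 is the carbonyl carbon; it carries an oxygen outside the ring, and its two ring neighbours are O2 and N7. C4 carries the phenyl group, and its ring neighbours are O2 and N1. N7 carries the difluoromethyl group, whose one carbon holds both fluorines, and its ring neighbours are C9 and N1. N1 carries no substituent and sits between C4 and N7. The whole molecule is drawn with no formal charges.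

Now the changes. Two ring bonds break: C4-O2 and N7-C9. The bond between the two nitrogens stays in place, the phenyl group stays on C4, and the difluoromethyl group stays on N7. The ring is gone, and two molecules stand in its place. In the small one, `O=[C:9]=[O:2]`, C9 has a double bond to each of its two oxygens. In the other, `FC(F)[N-:7][N+:1]#[C:4]c1ccccc1`, C4 has a triple bond to N1, N1 bears a formal positive charge, and N7 bears a formal negative charge.

Geometries from B3LYP-D3(BJ)/def2-SVP; on them electronic energies in the gas phase, barriers from the reactant at its lowest located minimum. +0.7 kcal/mol: by so much this step's barrier moves from M06-2X/def2-TZVP, 53.9 kcal/mol, to ωB97M-V/def2-TZVP, 54.6 kcal/mol. In its class, 82 steps computed alike, the same change comes to +0.8 kcal/mol in the median and to between +0.5 kcal/mol and +1.4 kcal/mol in eight of ten: this step lies inside that span. The barrier at M06-2X/def2-TZVP with the class's median added came within 0.6 kcal/mol of the barrier at ωB97M-V/def2-TZVP in eight of ten or more of these steps: allow for as much on a next step of the class. On this step itself 53.9 kcal/mol with the median added gives 54.7 kcal/mol, 0.1 kcal/mol from the 54.6 kcal/mol at ωB97M-V/def2-TZVP: within that allowance; taken as it is, the barrier at M06-2X/def2-TZVP misses that at ωB97M-V/def2-TZVP by 0.7 kcal/mol; this step is one of the 82 steps counted.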